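How does this ring take up the alkyne, how high is the climb, and which new bond closes first?

Let us take it slowly and begin with what is drawn: `COC(=O)[c:11]1[n:5][n:6][cH:3][n:2][n:9]1.c1csc([C:4]#[CH:7])c1>>COC(=O)[C@:11]12[N:5]=[N:6][C@H:3]([N:2]=[N:9]1)[CH:7]=[C:4]2c1cccs1`. One partner is a six-membered ring with an ester group on it. The ring carbon C11 carries that ester group, and the ring carbon C3 carries a hydrogen. In the other partner, the alkyne carbon C4 carries the thienyl ring and C7 carries a hydrogen.

Two bonds form, C11-C4 and C3-C7. On the right, N5-N6 and N9-N2 are drawn as double bonds, and C4-C7 is drawn double where it was triple on the left. As drawn, from left to right, this step is a Diels-Alder reaction of an azine with an alkyne.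

From the structures, the forecaster reasoned that both bonds should close through a single transition state with no intermediate. It reasoned that the ester group on C11 should lower the barrier, and it thought the thienyl group on C4 should help too. It also reasoned that the linear carbons of the alkyne should work against both. The forecaster expected C3-C7 to run ahead because it joins the bare ring carbon to the terminal alkyne carbon. It expected C11-C4 to lag because that bond joins two substituted carbons. The forecaster judged that the transition state should sit near the middle of the path because the step should release much energy yet need real bending of the alkyne.

Now we can follow the calculation. Here the level is B3LYP-D3(BJ)/def2-SVP in the gas phase, energies are told in electronic energy and a barrier is measured from the complex of the two partners, save where something else is named. Also, charges are IAO charges and bond orders are Wiberg bond orders in the IAO basis.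

Where does the transition state lie? The transition state comes at 31% of the stretch of the path in which the bonds change. Look at C11-C4 and C3-C7 here: the point at 31% of the stretch of the path in which the bonds change has an electronic energy at B3LYP-D3(BJ)/def2-SVP in the gas phase of 16.4 kcal/mol above the complex of the two partners, with 2.65 Å for C11-C4 (bond order 0.13), 1.98 Å for C3-C7 (0.44). At the transition state, C3-C7 is further along than C11-C4.

For the climb to this saddle point, the calculation gives a 21.5 kcal/mol barrier at ωB97M-V/def2-TZVP//B3LYP-D3(BJ)/def2-SVP in the gas phase, in electronic energy, above the complex of the two partners, beside a 16.4 kcal/mol barrier at B3LYP-D3(BJ)/def2-SVP in the gas phase, in electronic energy, above the complex of the two partners. On the height of the climb, the blind forecast of 19.0 kcal/mol for the barrier in electronic energy above the complex of the two partners at B3LYP-D3(BJ)/def2-SVP in the gas phase came out 2.6 kcal/mol too high. The blind forecast that the transition state would be central does not hold: judged by how far the bond changes have come at the transition state, 27% on average (under 40% early, over 60% late), the transition state is early; the per cent of the stretch says where it lies on the way, which is another measure.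

And do the two bonds change together or one after the other? C3-C7 has made half of its change by 35% of the stretch of the path in which the bonds change, and C11-C4 has made half of its change by 71% of that stretch. As to the sequence, the blind forecast that C3-C7 would change before C11-C4 along the path holds: along the path C3-C7 changes before C11-C4.

Now look once more at C11-C4 and C3-C7: the point at 74% of the stretch of the path in which the bonds change has an electronic energy at B3LYP-D3(BJ)/def2-SVP in the gas phase of 1.5 kcal/mol below the complex of the two partners, with 2.06 Å for C11-C4 (bond order 0.55), 1.54 Å for C3-C7 (0.94).

At 74% of that stretch the path is not yet at its end: the energy there lies 29.4 kcal/mol above the minimum at the product end of the path. The calculation gives a reaction energy of -30.9 kcal/mol at B3LYP-D3(BJ)/def2-SVP in the gas phase, in electronic energy, between the minima at the two ends of the path.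

The blind forecast that the path would run in one stage holds: the path runs in one stage.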